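Start with the two molecules as drawn: `O=[C:2]=[CH2:1].C[Si](C)(C)[C:6]#[CH:3]>>C[Si](C)(C)[C:6]1=[CH:3][CH2:1][C:2]1=O`. In the first, C2 carries the oxygen and is doubly bonded to C1, a methylene end that bears two hydrogens and no other group. In the second, C6 bears the trimethylsilyl group, and C3, its neighbour across the triple bond, bears one hydrogen.

Which bonds have to change? On the right, C1 is joined to C3 and C2 is joined to C6, so two bonds form and a four-membered ring closes. C1-C2 drops to a single bond. C6-C3 is drawn triple on the left and double on the right. The silyl-bearing C6 ends up next to the carbonyl carbon C2. The step drawn here, read from left to right, is a [2+2] cycloaddition of a ketene with an alkyne to a cyclobutenone.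

The saddle point and the minima on both sides were optimised at B3LYP-D3(BJ)/def2-SVP, and every other level here is a single point on those geometries. How high is the barrier for this step? How far does that number differ from level to level, and what becomes of the reaction energy?

Barriers are counted from the separated molecules; unless something else is named they are given in electronic energy, in the gas phase, at B3LYP-D3(BJ)/def2-SVP. The step faces a barrier in electronic energy above the separated molecules at B3LYP-D3(BJ)/def2-SVP in the gas phase that comes to 23.5 kcal/mol. Its balance in the calculation is a -35.7 kcal/mol reaction energy in electronic energy between the separate, relaxed molecules of the two sides at B3LYP-D3(BJ)/def2-SVP in the gas phase.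

What does a second basis set give, with the functional kept? The step now faces a barrier in electronic energy above the separated molecules at B3LYP-D3(BJ)/def2-TZVP//B3LYP-D3(BJ)/def2-SVP in the gas phase that comes to 27.2 kcal/mol. Beside it stands a -27.9 kcal/mol reaction energy in electronic energy between the separate, relaxed molecules of the two sides at B3LYP-D3(BJ)/def2-TZVP//B3LYP-D3(BJ)/def2-SVP in the gas phase. Going from B3LYP-D3(BJ)/def2-SVP to B3LYP-D3(BJ)/def2-TZVP//B3LYP-D3(BJ)/def2-SVP, in electronic energy in the gas phase, raises the barrier, counted from the separated molecules, by 3.7 kcal/mol.

Next comes another functional, with the smaller of its two basis sets named first. What does M06-2X/6-31G(d) give for this saddle point? On those geometries the step faces a barrier in electronic energy above the separated molecules at M06-2X/6-31G(d)//B3LYP-D3(BJ)/def2-SVP in the gas phase that comes to 27.0 kcal/mol, and the two sides are set apart by a -37.1 kcal/mol reaction energy in electronic energy between the separate, relaxed molecules of the two sides at M06-2X/6-31G(d)//B3LYP-D3(BJ)/def2-SVP in the gas phase. Going from B3LYP-D3(BJ)/def2-SVP to M06-2X/6-31G(d)//B3LYP-D3(BJ)/def2-SVP, in electronic energy in the gas phase, raises the barrier, counted from the separated molecules, by 3.5 kcal/mol.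

And M06-2X/6-311+G(d,p)? Here the step has a barrier in electronic energy above the separated molecules at M06-2X/6-311+G(d,p)//B3LYP-D3(BJ)/def2-SVP in the gas phase that comes to 29.5 kcal/mol. The calculation pairs it with a -30.4 kcal/mol reaction energy in electronic energy between the separate, relaxed molecules of the two sides at M06-2X/6-311+G(d,p)//B3LYP-D3(BJ)/def2-SVP in the gas phase. Going from B3LYP-D3(BJ)/def2-SVP to M06-2X/6-311+G(d,p)//B3LYP-D3(BJ)/def2-SVP, in electronic energy in the gas phase, raises the barrier, counted from the separated molecules, by 6.0 kcal/mol.

That leaves a third functional, again with two basis sets. What does ωB97X-D/def2-SVP give? On the same geometries the step faces a barrier in electronic energy above the separated molecules at ωB97X-D/def2-SVP//B3LYP-D3(BJ)/def2-SVP in the gas phase that comes to 26.7 kcal/mol. With it goes a -40.8 kcal/mol reaction energy in electronic energy between the separate, relaxed molecules of the two sides at ωB97X-D/def2-SVP//B3LYP-D3(BJ)/def2-SVP in the gas phase. Going from B3LYP-D3(BJ)/def2-SVP to ωB97X-D/def2-SVP//B3LYP-D3(BJ)/def2-SVP, in electronic energy in the gas phase, raises the barrier, counted from the separated molecules, by 3.2 kcal/mol.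

What does its second basis set give? The step here has a barrier in electronic energy above the separated molecules at ωB97X-D/def2-TZVP//B3LYP-D3(BJ)/def2-SVP in the gas phase that comes to 30.0 kcal/mol. With it goes a -33.2 kcal/mol reaction energy in electronic energy between the separate, relaxed molecules of the two sides at ωB97X-D/def2-TZVP//B3LYP-D3(BJ)/def2-SVP in the gas phase. Going from B3LYP-D3(BJ)/def2-SVP to ωB97X-D/def2-TZVP//B3LYP-D3(BJ)/def2-SVP, in electronic energy in the gas phase, raises the barrier, counted from the separated molecules, by 6.5 kcal/mol.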